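Let us put the two reactions side by side on the board. The triaminomethyl member is `NC(N)(N)[CH:9]([C-:8]=[NH2+:4])[OH:6]>>NC(N)(N)/[CH:9]=[C:8](/[OH:6])[NH2:4]`, and the 1-hydroxyvinyl member is `C=C(O)[CH:9]([C-:8]=[NH2+:4])[OH:6]>>C=C(O)/[CH:9]=[C:8](/[OH:6])[NH2:4]`. In both reactants C9 carries a hydrogen, the hydroxyl oxygen O6 and the group that we vary, and its neighbour C8 is drawn with a negative charge and a double bond to N4, which is drawn with a positive charge. In both products O6 sits on C8, N4 is a plain amino group, and the formal charges are gone. So C8-O6 forms, C9-O6 breaks, C8-N4 drops to a single bond and C8-C9 rises to a double bond. The reacting atoms O6, C8 and C9 make a ring of three atoms at the saddle point.

What do we change? Only the group on C9, an atom that gives up its bond to oxygen. In one member it is a saturated carbon bearing three amino groups, in the other a vinyl unit with a hydroxyl group on the carbon attached to C9.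

A forecaster who saw only the structures reasoned that a group placed directly on C9 should be felt strongly. It reasoned that the hydroxyvinyl unit could take up electron density building at C9 through its own double bond. It also expected this unit to extend the new double bond into a conjugated system in the product, and it thought that the saturated C9 of the reactant would have no share in that. The forecaster thought that the triaminomethyl group would push density toward C9 (a mistake, since a saturated carbon bearing three nitrogens withdraws density inductively) and would offer no pi system to spread it. It further expected the three amino arms to get in the way of the bridging oxygen.

Now we need energies, and here energies are given in electronic energy at B3LYP-D3/TZVP in the gas phase, unless something else is named, and a barrier is counted from the reactant as the data set optimised it on its own. The energies are the RGD1 data set's own, at B3LYP-D3/TZVP; the set assigned each saddle point to its reaction with a trained classifier and reports no path followed from any of them at a DFT level; bond orders and charges are ours, at B3LYP-D3(BJ)/def2-SVP on the data set's geometries. On which member has the advantage: the blind forecast that the 1-hydroxyvinyl member would have the lower barrier holds: the barrier in electronic energy at B3LYP-D3/TZVP in the gas phase (above the reactant as the data set optimised it on its own) for the triaminomethyl member, 51.5 kcal/mol, is higher than that for the 1-hydroxyvinyl member, 47.9 kcal/mol. The calculation gives the difference directly: the barrier in electronic energy at B3LYP-D3/TZVP in the gas phase (above the reactant as the data set optimised it on its own) of the 1-hydroxyvinyl member lies 3.6 kcal/mol below that of the triaminomethyl member. On the size of that gap: the blind forecast of 5.0 kcal/mol for the gap by which the 1-hydroxyvinyl member would lie below the other, both barriers taken in electronic energy at B3LYP-D3/TZVP in the gas phase (above the reactant as the data set optimised it on its own), came out 1.4 kcal/mol too large, which counts as a hit.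

Next we look at the two saddle points themselves. For what follows, the bond orders are of Wiberg's kind, in the IAO basis, at B3LYP-D3(BJ)/def2-SVP on the data set's geometries. The group stands on C9, and the bonds to ask about are C9-O6 and C8-O6. The calculation finds that the two members are about the same in the mean share of their change in bond order that the two forming and breaking bonds have made, the share of its change in bond order that C8-O6 has made, the share of its change in bond order that C9-O6 has made and the synchronicity, all at the transition state. On the position of the saddle point, the transition state is central in both members.

That leaves the product side, where the new double bond meets the varied group. There the calculation finds that the reaction energy in electronic energy at B3LYP-D3/TZVP in the gas phase (between the molecules of the two sides, each as the data set optimised it on its own) for the 1-hydroxyvinyl member, -43.4 kcal/mol, is lower than that for the triaminomethyl member, -35.6 kcal/mol.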